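A: Look at `CCC(=O)[C@@H:4]([CH:6]=[CH2:7])[O:1][C:2]#[N:3]` as drawn. C4 is a stereocentre with four groups on it: a hydrogen, the propanoyl group, the vinyl group made of C6 and C7, and O1. O1 is joined to C2, and C2 carries N3 in a triple bond.

B: So the cyano group on oxygen and the alkene share C4. What has to change?

A: N3-C7 forms and O1-C4 breaks. C4-C6 rises to a double bond and C6-C7 drops to a single bond. C2-O1 rises to a double bond, C2-N3 drops from a triple to a double bond, and the atoms from O1 to N3 end as an isocyanate group on the methylene C7. The ketone then stands directly on the new alkene. At the transition state the reacting atoms form a ring of six atoms, and the ketone carbonyl is s-cis to the forming C4-C6 double bond on both paths.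

B: Both paths make and break the same bonds. Where is the fork?

A: It lies in the geometry of the new double bond. One path is the E-alkene path, `CCC(=O)[C@@H:4]([CH:6]=[CH2:7])[O:1][C:2]#[N:3]>>CCC(=O)/[CH:4]=[CH:6]/[CH2:7][N:3]=[C:2]=[O:1]`. The other is the Z-alkene path, `CCC(=O)[C@@H:4]([CH:6]=[CH2:7])[O:1][C:2]#[N:3]>>CCC(=O)/[CH:4]=[CH:6]\[CH2:7][N:3]=[C:2]=[O:1]`. Across C4-C6 the propanoyl group and C7 stand trans in the first product and cis in the second.

B: What would one expect from the structures alone?

A: The forecaster reasoned that the E-alkene path would place the propanoyl group pseudo-equatorial on the forming ring. It reasoned that the Z-alkene path would force that group pseudo-axial and close to N3 and the C7 hydrogens. The forecaster expected that part of the eclipsing between the acyl group and the C7 methylene would already be felt at the Z-alkene transition state. The forecaster expected that the E-alkene path would have the lower barrier, and it guessed a figure for the gap.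

B: Now the two barriers.

A: What follows is electronic energy at ωB97M-V/def2-TZVP on geometries from B3LYP-D3(BJ)/def2-SVP in the gas phase wherever nothing else is named, with each barrier counted from the reactant at its lowest located minimum. The blind forecast that the E-alkene path would have the lower barrier holds: the barrier in electronic energy above the reactant at its lowest located minimum at ωB97M-V/def2-TZVP//B3LYP-D3(BJ)/def2-SVP in the gas phase on the Z-alkene path, 19.5 kcal/mol, is higher than that on the E-alkene path, 18.0 kcal/mol.

B: And the size of the gap?

A: The blind forecast of 2.5 kcal/mol for the gap by which the E-alkene path would lie below the other, both barriers taken in electronic energy above the reactant at its lowest located minimum at ωB97M-V/def2-TZVP//B3LYP-D3(BJ)/def2-SVP in the gas phase, came out 1.0 kcal/mol too large, which counts as a hit.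

B: Put the two paths side by side for me.

A: In the calculation, the barrier in electronic energy above the reactant at its lowest located minimum at ωB97M-V/def2-TZVP//B3LYP-D3(BJ)/def2-SVP in the gas phase of the E-alkene path lies 1.5 kcal/mol below that of the Z-alkene path. Of the two, the E-alkene path is favoured over the Z-alkene path, of the paths computed.

B: What about the products on each side?

A: For the trans product, next comes a reaction energy on the E-alkene path of -30.5 kcal/mol in electronic energy between the separate, relaxed molecules of the two sides at ωB97M-V/def2-TZVP//B3LYP-D3(BJ)/def2-SVP in the gas phase. For the cis product, there is a reaction energy on the Z-alkene path of -29.5 kcal/mol in electronic energy between the separate, relaxed molecules of the two sides at ωB97M-V/def2-TZVP//B3LYP-D3(BJ)/def2-SVP in the gas phase.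

B: How far along are the two transition states?

A: The charges are IAO charges and the bond orders are of Wiberg's kind, in the IAO basis, at B3LYP-D3(BJ)/def2-SVP. By these measures, the transition state is early in both paths.

B: And how do the forming bond and the breaking bond stand against each other?

A: At the E-alkene transition state, N3-C7 is less advanced than O1-C4. On the other path, at the Z-alkene transition state, N3-C7 is less advanced than O1-C4.

B: Do the two saddle points differ in those quantities, or in their charges?

A: Set next to each other, the two paths are about the same in the mean share of their change in bond order that the two forming and breaking bonds have made, the charge on N3, the charge on O1, the charge on C4, the charge on C7 and the synchronicity, all at the transition state.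

B: What do the barriers look like at the level of the geometries themselves?

A: The barrier in electronic energy above the reactant at its lowest located minimum at B3LYP-D3(BJ)/def2-SVP in the gas phase on the Z-alkene path, 13.2 kcal/mol, and that on the E-alkene path, 12.3 kcal/mol, are about the same.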